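Question: for the step `C[C:3](=[C:6]=O)[CH3:5].O=[C:8]=[NH:9]>>C[C:3]([C:6](=O)[C:8](=O)[NH2:9])=[CH2:5]`, say which bonds change, how far each has come at the saddle point, and how high the barrier is in each direction.

The bonds change within a ring of six reacting atoms: H5, C5, C3, C6, C8 and N9. Four of these belong to `C[C:3]([CH3:5])=[C:6]=O`. There C3 is doubly bonded to the carbonyl carbon C6 and carries two methyl groups; one of them is C5, which holds H5. The other two belong to `[NH:9]=[C:8]=O`, in which C8 stands between an oxygen and the nitrogen N9, with a double bond to each.

Setting the reactants beside the product `[CH2:5]=[C:3](C)[C:6](=O)[C:8]([NH2:9])=O` gives the list of changes. C6-C8 forms and joins the two carbonyl carbons. N9-H5 forms, and C5-H5 breaks, so H5 stands on carbon in the reactant and on nitrogen in the product. C6-C3 drops to a single bond, C3-C5 rises to a double bond, and C8-N9 drops to a single bond. The product is one molecule, in which C5 is a methylene carbon and N9 is an amide nitrogen.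

Three questions are open. How long are the forming and breaking bonds at the saddle point? How far has each come there? Which side does the saddle point look like?

Bond orders (Wiberg, IAO basis) and IAO charges are ours, at B3LYP-D3(BJ)/def2-SVP on the geometries of the RGD1 data set. The saddle point and the energies are that set's own: electronic energies at B3LYP-D3/TZVP in the gas phase, each side as the set optimised it, each molecule on its own. The set assigned the saddle point to this reaction with a trained classifier, and it reports no path followed from it at a DFT level.

The optimised saddle point has lengths of 2.06 Å for C6-C8 and 1.35 Å for N9-H5 and 1.34 Å for C5-H5 at the transition state. For H5, which stands between its two partners, the bond orders are a bond order of 0.46 for C5-H5 and a bond order of 0.41 for N9-H5. The new bond between the carbons shows a bond order of 0.36 for C6-C8. As shares of the whole change, C6-C8 has made 41% of its change in bond order, and N9-H5 has made 46% of its change in bond order. On the two forming bonds, at the transition state, N9-H5 and C6-C8 are about equally far along. For the breaking bond, C5-H5 has made 51% of its change in bond order at the transition state.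

What of the three bonds inside the ring that only change their order? The calculation finds a bond order of 1.29 for C6-C3 and a bond order of 1.29 for C3-C5, with a bond order of 1.60 for C8-N9.

On the question of likeness, on average the three forming and breaking bonds stand at 46% of their change in bond order, and this is a central transition state.

Now the energies. The climb comes out as a barrier of 47.1 kcal/mol above the separate reactants. Comparing the two sides gives a reaction energy of -17.6 kcal/mol. For the way back the computed value is a reverse barrier of 64.7 kcal/mol above the product.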